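On both sides of this step every bond stays in place, and a single drawing serves for the start and the end: `C[n:3]1[c:8]([NH:1][C:7]([c:5]2[o:2]c3c(c(c2)=O)cccc3)=[O:4])nnn1`

What happens here is a turn about the bond from carbon to nitrogen of an N-aryl amide. The moving part is C7-N1. C7 is the carbonyl carbon; it holds O4 and joins C5, a ring carbon of the chromone, the fused system of a benzene ring and an oxygen-containing ring with its own ketone. C5 sits directly beside the ring oxygen O2. N1 holds H1 and C8, and C8 belongs to a tetrazole ring whose neighbouring N3 carries the methyl group. Behind energies and coordinates stands a neural network potential, OrbMol v2.

The drawing leaves the shape open, and several questions follow from it. Which neighbour of N1 faces O4 at each end of the turn? What happens to the C7-N1 bond on the way over the top? Does N1 stay flat? Does H1 stay near O2 once it swings away? Does the tetrazole ring sit still while the amide turns? And what does the whole turn cost?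

Start with the ends. The side of O4 is held by C8 in the form it leaves and by H1 in the form it reaches. The torsion angle O4-C7-N1-H1 is about 170° in the form it leaves, 60° in the transition state and about 15° in the form it reaches. The torsion O4-C7-N1-C8 reads -66° at the transition state, against about 10° in the form it leaves and about -175° in the form it reaches. At the transition state C8 and H1 straddle the carbonyl plane and lean toward O4.

Now the bonds around the carbonyl carbon. C7-N1 comes to 1.44 Å at the saddle point, against 1.37 Å in the form it leaves and 1.38 Å in the form it reaches. C7-O4 passes from 1.21 Å in the form it leaves to 1.20 Å in the transition state and to 1.21 Å in the form it reaches. C7-C5 is 1.50 Å at all three points. The nitrogen comes next. The angle sum at N1 is 357° in the form it leaves, about 335° at the transition state and 359° in the form it reaches. Then comes the contact with the ring oxygen. In the form it leaves the distance H1···O2 is 2.2 Å, at the transition state 3.4 Å, in the form it reaches 3.7 Å. The tetrazole side remains. The group joined through C8-N1 turns as well. The tilt about C8-N1, counted from flat, moves from about 50° through about 50° in the transition state to about 60°.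

The potential approximates ωB97M-V with def2-TZVPD. Energies come last. The scale is gas-phase electronic energy, from the starting minimum. The turn passes over a saddle point 18.0 kcal/mol above the start. The path was traced from a single initial conformer. Counted from the start, the final form is 4.2 kcal/mol higher. The profile also carries a return barrier of 13.8 kcal/mol. Just one of the two paths over the top was calculated.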